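Look at the two alkenes, and you will find one change. The trifluoromethyl group of `CC(C)=CC(F)(F)F` is replaced by the trifluoromethoxy group of `CC(C)=COC(F)(F)F`. Everything else stays as it was, and the partner in both cases is the dipole `[CH2-]/[N+](C)=C\C`. Here is the trifluoromethoxy member as drawn: `C/[N+:2]([CH2-:9])=[CH:6]/C.C[C:5](C)=[CH:8]OC(F)(F)F>>C[N:2]1[CH2:9][C@@H:8](OC(F)(F)F)[C:5](C)(C)[C@H:6]1C`.

Where does the changed group stand? On C8, and C8 is a reacting atom. You can read two new bonds off the drawing: C9-C8 forms at the carbon carrying the group, and C6-C5 forms at its neighbour C5, which carries two methyl groups. C5-C8 drops to a single bond and C6-N2 drops to a single bond. The product is a ring of five atoms, N2, C9, C8, C5 and C6, with the changed group still on C8.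

What do you want to know now? How high is the barrier in each member? How long is each new bond at the transition state? What charge do C8 and C5 carry there? Where does the step end?

Start with the barrier. The level is ωB97M-V/def2-TZVP//B3LYP-D3(BJ)/def2-SVP in the gas phase, the energies are given in electronic energy and a barrier is counted from the separated molecules, unless something else is named. Going from the trifluoromethyl member to the trifluoromethoxy member raises the barrier in electronic energy above the separated molecules at ωB97M-V/def2-TZVP//B3LYP-D3(BJ)/def2-SVP in the gas phase by 3.9 kcal/mol, from 0.9 kcal/mol to 4.8 kcal/mol.

Now open up each transition state. For the next part, by bond order is meant the Wiberg bond order in the IAO basis, by charge the IAO charge, at B3LYP-D3(BJ)/def2-SVP. Which bond do you look at now? Take C9-C8, the new bond on the carbon that carries the group. C9-C8 at the transition state of the trifluoromethoxy member, 2.43 Å, is shorter than that bond at the transition state of the trifluoromethyl member, 2.51 Å. And the other new bond, C6-C5? C6-C5 at the transition state of the trifluoromethyl member, 2.47 Å, is shorter than C9-C8, 2.51 Å. C6-C5 at the transition state of the trifluoromethoxy member, 2.44 Å, and C9-C8, 2.43 Å, are about the same.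

How evenly do the two bonds move within each member? C6-C5 and C9-C8 are about equally far along at the transition state of the trifluoromethyl member. C6-C5 and C9-C8 are about equally far along at the transition state of the trifluoromethoxy member. How far along the path does each member stand? The transition state is early in both members.

Now the charges on the alkene carbons, with C8 as the atom that carries the group. The charge on C8 at the transition state of the trifluoromethoxy member, -0.03 e, is more positive than that at the transition state of the trifluoromethyl member, -0.26 e. The charge on C5 at the transition state of the trifluoromethoxy member, -0.02 e, is more negative than that at the transition state of the trifluoromethyl member, 0.02 e. And the two carbons of the dipole? The two members are about the same in the charge on C6 and the charge on C9, all at the transition state.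

Now the end of the step. The reaction energy in electronic energy between the separate, relaxed molecules of the two sides at ωB97M-V/def2-TZVP//B3LYP-D3(BJ)/def2-SVP in the gas phase for the trifluoromethyl member, -71.3 kcal/mol, and that for the trifluoromethoxy member, -70.7 kcal/mol, are about the same.

Does the barrier go along with the C9-C8 distance at the transition state?

In this pair the lower barrier in electronic energy above the separated molecules at ωB97M-V/def2-TZVP//B3LYP-D3(BJ)/def2-SVP in the gas phase goes with the longer C9-C8 distance at the transition state.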